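Two bonds have to be made and one has to be broken in `N#Cc1ccc(C[C:7][F:9])cc1.CC[SiH3:5]>>CC[SiH2:5][C@H:7](Cc1ccc(C#N)cc1)[F:9]`: C7-Si5 and C7-H5 form, and Si5-H5 breaks. The step drawn here, read from left to right, is an insertion of a singlet carbene into the Si-H bond of a hydrosilane. One reactant, `N#Cc1ccc(C[C:7][F:9])cc1`, has C7 bonded to two neighbours only: F9 and a methylene carbon. That methylene group joins C7 to a benzene ring, and the ring carries a cyano group para to it. The other reactant, `CC[SiH3:5]`, has Si5 bonded to an ethyl group, to H5 and to two further hydrogens. In the drawn product, `CC[SiH2:5][C@@H:7]([F:9])Cc1ccc(C#N)cc1`, C7 has four neighbours: Si5, the former H5, F9 and the methylene carbon. Both atoms of Si5-H5 end up on C7, so the same carbon takes up two new bonds. Counting bonds at C7 gives two in the reactant and four in the product; at Si5 the count stays at four, with C7 in the place of H5. Si5 keeps its ethyl group and its two remaining hydrogens. The benzene ring and the cyano group take no part in the bond changes as drawn, and the product as drawn has a defined configuration at C7.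

By bond order is meant the Wiberg bond order in the IAO basis. The setting, unless another is named: electronic energy, B3LYP-D3(BJ)/def2-SVP, the gas phase, with a barrier measured from the complex of the two partners. The path runs in two stages through a single transition state, with no minimum between them. The path is followed through C7-Si5, C7-H5 and Si5-H5. At 2% of the stretch of the path in which the bonds change, the electronic energy at B3LYP-D3(BJ)/def2-SVP in the gas phase is 0.4 kcal/mol above the complex of the two partners, with C7-Si5 at 2.85 Å (bond order 0.10), C7-H5 at 2.26 Å (0.06), Si5-H5 at 1.50 Å (0.88). Where does the transition state lie? The transition state is reached at 36% of the stretch of the path in which the bonds change. What are the distances at C7, Si5 and H5 there? At 36% of the stretch of the path in which the bonds change, the electronic energy at B3LYP-D3(BJ)/def2-SVP in the gas phase is 1.2 kcal/mol above the complex of the two partners, with C7-Si5 at 2.50 Å (bond order 0.25), C7-H5 at 1.94 Å (0.18), Si5-H5 at 1.52 Å (0.76). How high is the barrier? The calculation gives a barrier of 1.2 kcal/mol above the complex of the two partners, in electronic energy at B3LYP-D3(BJ)/def2-SVP in the gas phase. Beside it stands a barrier of 2.1 kcal/mol above the complex of the two partners, in electronic energy at ωB97M-V/def2-TZVP//B3LYP-D3(BJ)/def2-SVP in the gas phase. How far have the forming and breaking bonds come at that point? The three forming and breaking bonds have made 20% of their change in bond order at the transition state, on average: by that measure (under 40% early, over 60% late) it is early; where it lies on the way, in per cent of the stretch, is another measure. For the two bonds at H5, at the transition state, Si5-H5 and C7-H5 are about equally far along. Attention then turns once again to C7-Si5, C7-H5 and Si5-H5. At 96% of the stretch of the path in which the bonds change, the electronic energy at B3LYP-D3(BJ)/def2-SVP in the gas phase is 37.4 kcal/mol below the complex of the two partners, with C7-Si5 at 2.02 Å (bond order 0.81), C7-H5 at 1.13 Å (0.89), Si5-H5 at 2.04 Å (0.05). From the point at 96% of that stretch the energy has 41.0 kcal/mol yet to fall to the minimum at the product end of the path. The step has a -78.4 kcal/mol reaction energy between the minima at the two ends of the path, in electronic energy at B3LYP-D3(BJ)/def2-SVP in the gas phase.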